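At the reactant end of the path, before any bond has started to change, there is one molecule, and what happens to it can be read from its connections. The reaction as drawn is `CCO[C@]1(C)C[C@H:6]2[CH:8]=[N:2][C@:9]1(C)[N:1]=[N:5]2>>CCO[C@]1(C)C[CH:6]=[CH:8][N:2]=[C:9]1C.[N:5]#[N:1]`. The step drawn here, read from left to right, is a retro-Diels-Alder loss of dinitrogen from the bicyclic adduct of an azine and an alkene.

The reactant `CCO[C@]1(C)C[C@H:6]2[CH:8]=[N:2][C@:9]1(C)[N:1]=[N:5]2` has two bridgehead atoms, C6 and C9, and three bridges of two atoms each run between them. One bridge is the pair N1 and N5, joined by a double bond, with N1 attached to C9 and N5 attached to C6. Another bridge is the pair C8 and N2, also joined by a double bond, with C8 attached to C6 and N2 attached to C9. The remaining bridge consists of a methylene group on C6 and, on C9, a quaternary carbon that bears an ethoxy group and a methyl group. The atoms N1, N5, C6, C8, N2 and C9 make up a six-membered ring of the reactant.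

The reacting atoms carry few groups. C9 bears a methyl group and has no hydrogen atom, and its neighbour in the remaining bridge is the carbon with the ethoxy group. C6 bears one hydrogen atom and has the methylene group as its neighbour. C8 bears one hydrogen atom, and N1, N5 and N2 bear none.

Two bonds break, C9-N1 and N5-C6, and both join the nitrogen bridge to a bridgehead. No atoms that are unbonded in the reactant become bonded in the products. The pair N1 and N5 leaves as dinitrogen, `[N:5]#[N:1]`, with N1-N5 rising to a triple bond. What stays behind is `CCO[C@]1(C)C[CH:6]=[CH:8][N:2]=[C:9]1C`, a six-membered ring of C6, C8, N2, C9 and the two carbons of the remaining bridge. In this ring C9-N2 rises to a double bond, C6-C8 rises to a double bond, and C8-N2 drops to a single bond. The ethoxy group and both methyl groups stay on the carbons that hold them in the reactant. The drawing leaves open how far the two breaking bonds have come at the saddle point, and where that stands within the class of the step.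

Counted from the minimum at the reactant end of the path, the energies are electronic, at B3LYP-D3(BJ)/def2-SVP in the gas phase; how far a bond has come is measured by the share made of its change in Wiberg bond order from end to end of the path. 6.2 kcal/mol is the barrier, -35.6 kcal/mol the reaction energy. The saddle point has C9-N1 at 1.79 Å (bond order 0.58) and N5-C6 at 1.84 Å (bond order 0.57). On the mean the two breaking bonds have come 37% of their way at the saddle point; the 376 steps of its class computed alike show a median of 39%, eight of ten between 36% and 42%: this step lies at the lower edge of that span, within a point of its end. Up to a reaction energy of -35.3 kcal/mol, their median, these steps make up the more downhill half, with saddle points at a median of 38%; the other half at 39%: within a point of each other: in this class the two halves do not part; this step is of the more downhill half. Its class beside two others computed alike, in the order of their median reaction energies; each gives that median and the median of how far the bonds have come at the saddle points: this step's own class, 376 steps: -35.3 kcal/mol, 39%; 106 steps of the kind a Wolff rearrangement: -23.2 kcal/mol, 40%; 35 steps of the kind a 1,3-dipolar cycloaddition of a nitrone to a carbonyl group: -6.6 kcal/mol, 47%. Eight of ten or more of the steps of this step's class keep within 3 points of its median; allow for as much on a next step of the class. At the more reliable ωB97M-V/def2-TZVP the median reaction energy for the Wolff rearrangement would be about -33 kcal/mol in place of -23.2 kcal/mol.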